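I take the step as drawn: `c1cc([C:4]([CH:1]=[C:2]=[O:9])=[O:7])ccn1.C[C:3]#[CH:6]>>C[c:3]1[c:2](=[O:9])[cH:1][c:4](-c2ccncc2)[o:7][cH:6]1`.

The forecaster's first thought was that the central ketene carbon C2 would be the most electrophilic site in the picture. It reasoned that the ketone and the pyridine ring would sharpen that site further.

As drawn, from left to right, this step is a [4+2] cycloaddition of an alpha-oxoketene with an alkyne to a 4H-pyran-4-one.

Partner A is `[O:9]=[C:2]=[CH:1][C:4](=[O:7])c1ccncc1`, which bears C1, C2, C4, O7 and O9, and partner B is `[CH:6]#[C:3]C`, which bears C3 and C6.

Now I read the drawing myself, atom by atom. C4 carries O7 and the pyridine ring. C1 links C4 to C2. C2 carries O9. The methyl group stands on C3, and C6 is the hydrogen-bearing end of the triple bond. Two bonds must form: C2-C3 and O7-C6. I walk round the new ring: O7, C4, C1, C2, C3, C6, and back to O7. The product holds a six-membered ring. C4-C1 rises to a double bond. O7-C4 drops to a single bond. C1-C2 drops to a single bond. C6-C3 starts as a triple bond and ends as a double bond in the ring.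

Back to the forecaster and its line of thought. The forecaster reasoned, probably mistakenly, that the methyl group would make C3 the more nucleophilic end of the alkyne, a role that normally falls to the terminal carbon, C6. It expected C2 and C3 to meet in a tight contact. The forecaster thought that C6 would accept only a softer contact from O7. It expected O7-C6 to be the longer of the two contacts at the saddle point. The forecaster judged that an alkyne bearing only a methyl group would be a sluggish partner. It expected that sluggishness to show in the barrier. The forecaster reasoned that two strong sigma bonds would replace a cumulene, so the step should be strongly exothermic. It concluded that the transition state should lie early, with long forming bonds.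

That is the forecast. I turn to the calculation and go one item at a time.

The saddle point comes with a single imaginary frequency of 422i cm-1. The path runs in one stage.

How long is the carbon-carbon contact? The optimised structure has C2-C3 at 2.09 Å at the transition state. The forecast of 2.10 Å for C2-C3 came out 0.01 Å too long, which counts as a hit.

And the contact to the oxygen? Here the same structure has O7-C6 at 2.19 Å. The forecast of 2.60 Å for O7-C6 came out 0.41 Å too long.

For scale I need the far end of the path, where the calculation has C2-C3 at 1.48 Å at the product end of the path and O7-C6 at 1.35 Å.

Next question: how far have these bonds come? Bond orders are Wiberg bond orders in the IAO basis and charges are IAO charges, at B3LYP-D3(BJ)/def2-SVP. At the saddle point I read a C2-C3 bond order of 0.33 at the transition state and an O7-C6 bond order of 0.19. C2-C3 stands at 32% of its change in bond order. O7-C6 stands at 17% of its change in bond order. The two forming bonds have made 24% of their change in bond order on average. The blind forecast that the transition state would be early holds: this is an early transition state.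

I stay with this pair a moment. At the transition state, O7-C6 is less advanced than C2-C3. The two bonds show a synchronicity of 0.69 at the transition state. The vibration tells its part too: of the stretching of the two forming bonds in the imaginary mode, C2-C3 makes up 75%.

Now the bonds inside the ring. The saddle point has a C4-C1 bond order of 1.23 at the transition state, an O7-C4 bond order of 1.58 and a C1-C2 bond order of 1.43.

I move on to energies. The level is ωB97M-V/def2-TZVP//B3LYP-D3(BJ)/def2-SVP in the gas phase and the energies are given in electronic energy with zero-point energy, unless something else is named; a barrier is counted from the separated molecules.

Which orbital pair stands closest? The gap from the HOMO of partner B to the LUMO of partner A at B3LYP-D3(BJ)/def2-SVP, 5.0 eV, is smaller than the gap from the HOMO of partner A to the LUMO of partner B at B3LYP-D3(BJ)/def2-SVP, 8.5 eV. And where does the charge go at the saddle point? Partner B has given up 0.17 e of charge at the transition state. On the other side, partner A has taken up 0.17 e of charge at the transition state.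

What does reshaping the two molecules cost? The electronic distortion energy of partner B at B3LYP-D3(BJ)/def2-SVP in the gas phase, 11.5 kcal/mol, is smaller than that of partner A, 18.3 kcal/mol. Against that stands an electronic interaction energy of -13.9 kcal/mol between the two distorted partners at the transition state at B3LYP-D3(BJ)/def2-SVP in the gas phase.

Then the whole step, from one side to the other. The calculation arrives at a reaction energy in electronic energy with zero-point energy between the separate, relaxed molecules of the two sides at ωB97M-V/def2-TZVP//B3LYP-D3(BJ)/def2-SVP in the gas phase that comes to -50.3 kcal/mol.

What does a surrounding medium do? Going from the gas phase to the SMD (solvation model based on density) continuum model of toluene at B3LYP-D3(BJ)/def2-SVP, in electronic energy, raises the barrier, counted from the separated molecules, by 1.9 kcal/mol. For the polar medium, going from the gas phase to the SMD (solvation model based on density) continuum model of acetonitrile at B3LYP-D3(BJ)/def2-SVP, in electronic energy, raises the barrier, counted from the separated molecules, by 3.4 kcal/mol.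

One item remains, the height of the barrier in the gas phase. I read it across the methods and finish on the reference level: on the geometries optimised at B3LYP-D3(BJ)/def2-SVP, the saddle point's and those of the minima on both sides, the barrier in electronic energy with zero-point energy above the separated molecules in the gas phase comes to 17.3 kcal/mol at B3LYP-D3(BJ)/def2-SVP, 21.1 kcal/mol at B3LYP-D3(BJ)/def2-TZVP, 25.4 kcal/mol at M06-2X/6-311+G(d,p), 26.5 kcal/mol at M06-2X/def2-TZVP and 25.6 kcal/mol at ωB97M-V/def2-TZVP. The blind forecast of 21.0 kcal/mol for the barrier in electronic energy with zero-point energy above the separated molecules at ωB97M-V/def2-TZVP//B3LYP-D3(BJ)/def2-SVP in the gas phase came out 4.6 kcal/mol too low.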